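Which bonds have to be made, and which change their order, between the labelled atoms in `Br[C:8](=[CH2:5])[CH:4]=[O:7].C1C[CH:6]=[CH:1]O1>>Br[C:8]1=[CH:4][O:7][C@H:6]2CCO[C@H:1]2[CH2:5]1`?

The step drawn here, read from left to right, is a hetero-Diels-Alder reaction of a heterodiene with an alkene.

What is the heterodiene? It is `[CH2:5]=[C:8](Br)[CH:4]=[O:7]`, an aldehyde whose four reacting atoms run in a chain from O7 through C4 and C8 to C5. O7 is double-bonded to C4, the aldehyde carbon, which carries one hydrogen. C4 is single-bonded to C8, and C8 carries the bromine atom and a double bond to C5, a methylene end.

What is the alkene? It is `[CH:6]1=[CH:1]OCC1`, a dihydrofuran: a five-membered ring of one oxygen atom, two methylene groups and the two alkene carbons C1 and C6. Each of these two carbons carries one hydrogen. C1 is bonded to the ring oxygen, and C6 to a ring methylene group.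

Which ends of the two molecules join? C5, the methylene end of the heterodiene, bonds to C1, the alkene carbon beside the ring oxygen, and C5-C1 forms. O7, the other end, bonds to C6, and O7-C6 forms.

What becomes of the double bonds? C5-C8 drops to a single bond, C4-O7 drops to a single bond, and C1-C6 drops to a single bond. C8-C4 rises to a double bond.

What is new in the product? `Br[C:8]1=[CH:4][O:7][C@H:6]2CCO[C@H:1]2[CH2:5]1` holds a new six-membered ring with one oxygen atom in it, O7, and this ring shares C1-C6 with the five-membered ring. The bromine atom now stands on an alkene carbon, and C1 and C6 are stereocentres, each bearing one hydrogen and an oxygen atom.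

Barriers from the separated molecules, in electronic energy, in the gas phase, on geometries optimised at B3LYP-D3(BJ)/def2-SVP. This step's barrier reads 23.7 kcal/mol at M06-2X/def2-TZVP and 24.0 kcal/mol at ωB97M-V/def2-TZVP, a move by +0.3 kcal/mol. That move has a median of +0.4 kcal/mol in its class (153 steps computed alike) and runs from 0.0 kcal/mol to +0.8 kcal/mol in eight of ten: this step lies inside that span. Between M06-2X/def2-TZVP and ωB97M-V/def2-TZVP the class's median move is small, +0.4 kcal/mol: on a next step of this class computed alike it is the allowance that counts: 0.4 kcal/mol around the barrier at M06-2X/def2-TZVP with the median added, as in eight of ten or more of these steps. For this step the sum is 24.1 kcal/mol and the barrier at ωB97M-V/def2-TZVP 24.0 kcal/mol: 0.1 kcal/mol apart, within the allowance; taken as it is, the barrier at M06-2X/def2-TZVP misses that at ωB97M-V/def2-TZVP by 0.3 kcal/mol; this step is itself among the 153 steps counted.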